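Looking at `CCC(=O)[C:10]1=[CH:5][CH:1]=[CH:8][CH2:9][S:3](=O)(=O)[CH2:4]1>>CCC(=O)[C:10](/[CH:5]=[CH:1]\[CH:8]=[CH2:9])=[CH2:4].O=[S:3]=O`, the forecaster thought of sulfur dioxide leaving a seven-membered ring with two double bonds already in place. The step drawn here, read from left to right, is a cheletropic loss of sulfur dioxide from a 2,7-dihydrothiepine 1,1-dioxide to a hexa-1,3,5-triene whose middle double bond is cis along the chain.

Reading the drawing: S3 sits between C9 and C4, and the C9-S3 and C4-S3 bonds both break. C9-C8, C1-C5 and C10-C4 each rise to a double bond, while C8-C1 and C5-C10 each drop to a single bond. The propanoyl group stands on C10.

The forecaster pictured both sulfur bonds going in one concerted event. It reasoned that the flexible ring should make the loss easy. The triene would be conjugated already at the transition state, and that should win back a good share of the energy spent on stretching the sulfur bonds. The propanoyl group on C10 was thought to ease things slightly further. The forecaster reasoned that the new C10-C4 double bond would end up conjugated with the carbonyl group, so that part of this help should be felt already at the transition state. From all this the forecaster inferred a figure for the barrier.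

The forecaster reasoned that the acyl group on C10 should keep the two bonds from breaking quite in step. C4-S3 would draw stabilisation from the ketone and should run ahead, ending as the longer of the two at the transition state. C9-S3 should lag somewhat behind. It guessed a distance for each. With both bonds stretched and the two fragments still interacting, the forecaster pictured a transition state roughly midway along the path.

Now the calculation. It locates a transition state with a single imaginary frequency of 253i cm-1. Of the stretching of the two breaking bonds in the imaginary mode, C4-S3 makes up 65%.

On the C9 side the path runs from a C9-S3 distance of 1.85 Å at the reactant end of the path to a C9-S3 distance of 2.55 Å at the transition state. The forecast of 2.30 Å for C9-S3 came out 0.25 Å too short. The C4 side starts from a C4-S3 distance of 1.84 Å at the reactant end of the path and arrives at a C4-S3 distance of 2.24 Å at the transition state. For this bond, the forecast of 2.45 Å for C4-S3 came out 0.21 Å too long. The guess that C4-S3 would run ahead does not hold: C9-S3 is the longer bond at the transition state.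

Then the height of the climb. Unless something else is named, an energy here is an electronic energy at ωB97M-V/def2-TZVP on geometries from B3LYP-D3(BJ)/def2-SVP in the gas phase, and a barrier is counted from the minimum at the reactant end of the path. On that footing the calculation gives a barrier of 37.1 kcal/mol in electronic energy above the minimum at the reactant end of the path at ωB97M-V/def2-TZVP//B3LYP-D3(BJ)/def2-SVP in the gas phase. The blind forecast of 27.0 kcal/mol for the barrier in electronic energy above the minimum at the reactant end of the path at ωB97M-V/def2-TZVP//B3LYP-D3(BJ)/def2-SVP in the gas phase came out 10.1 kcal/mol too low. For the whole step the calculation has a reaction energy of 23.2 kcal/mol in electronic energy between the minima at the two ends of the path at ωB97M-V/def2-TZVP//B3LYP-D3(BJ)/def2-SVP in the gas phase.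

How far have the bonds come at the saddle point? The charges are IAO charges and the bond orders are of Wiberg's kind, in the IAO basis, at B3LYP-D3(BJ)/def2-SVP. The bond order of C4-S3 at the transition state, 0.34, is larger than that of C9-S3, 0.18. Along the carbon chain, the three bonds headed for double bonds stand at a bond order of 1.61 for C9-C8 at the transition state, a bond order of 1.55 for C1-C5 and a bond order of 1.42 for C10-C4. The pair headed for single bonds shows a bond order of 1.28 for C8-C1 and a bond order of 1.28 for C5-C10.

Charges next. S3 runs from 1.91 e on S3 at the reactant end of the path to 1.47 e on S3 at the transition state. C9 runs from -0.44 e on C9 at the reactant end of the path to -0.30 e on C9 at the transition state. C4 runs from -0.44 e on C4 at the reactant end of the path to -0.34 e on C4 at the transition state.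

Back to the sulfur bonds. Along the path the bonds change in one stage. C9-S3 has covered 76% of the way to its product bond order at the transition state, and C4-S3 has covered 56% of the way to its product bond order. On average the two breaking bonds stand at 66% of their change in bond order. The blind forecast that the transition state would be central does not hold: this is a late transition state.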